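What happens to the bonds of this ring when it comes apart, and what margin do I keep on a further step of the same class?

Take the reaction as drawn, `COC[c:2]1[n:3][n:8](C)[c:5](=O)[o:6]1>>COC[C:2]#[N+:3][N-:8]C.O=[C:5]=[O:6]`: two bonds have to break, C2-O6 and N8-C5, and no new connection between atoms has to be made.

The step drawn here, read from left to right, is a loss of carbon dioxide from a 1,3,4-oxadiazol-2(3H)-one to a nitrile imine.

Let us start on the left. The reactant, `COC[c:2]1[n:3][n:8](C)[c:5](=O)[o:6]1`, is one molecule with a five-membered ring. Its ring atoms run C2, N3, N8, C5, O6 and back to C2. C2 carries the methoxymethyl group, N8 carries a methyl group, and C5 carries a carbonyl oxygen outside the ring.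

Now look at the right, where two separate molecules stand. With C2-O6 and N8-C5 gone, the ring is open in two places and falls into two fragments. One fragment holds C5, O6 and the carbonyl oxygen. This is carbon dioxide, `O=[C:5]=[O:6]`, in which C5-O6 rises to a double bond and C5 is bonded to no other atoms than its two oxygens. The other fragment is the open-chain nitrile imine, `C[N-:8][N+:3]#[C:2]COC`. In it, C2-N3 is a triple bond, N3 bears a formal positive charge, and N8 bears a formal negative charge.

Reaction energies are differences between the separate, relaxed molecules of the two sides; all energies are electronic energies in the gas phase; the geometries come from B3LYP-D3(BJ)/def2-SVP and stay the same at both levels. For this step the calculation gives a reaction energy of 46.7 kcal/mol at B3LYP-D3(BJ)/def2-SVP and of 39.6 kcal/mol at B3LYP-D3(BJ)/def2-TZVP; that is a shift of -7.1 kcal/mol. Over 111 counted steps of this class, the shift has a median of -7.5 kcal/mol, eight of ten from -7.9 kcal/mol to -6.9 kcal/mol; among those counted, this step lies inside that span. As to a further step of the class, its reaction energy at B3LYP-D3(BJ)/def2-SVP less 7.5 kcal/mol stands for the one at B3LYP-D3(BJ)/def2-TZVP; the margin is 0.6 kcal/mol, that span's farthest reach from its median; what the margin covers is the shift's spread among the counted steps, not the error of either level. Worked on this step, 46.7 kcal/mol less 7.5 kcal/mol makes 39.2 kcal/mol, against 39.6 kcal/mol at B3LYP-D3(BJ)/def2-TZVP, a gap of 0.4 kcal/mol, inside the margin.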